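`C[Si](C)(C)C/[C:2](=[N:8]\C)[O:6][C:1](C)=O`

Which bonds change in this step, what barrier does the calculation give for it, and what is to be allowed for on a next step of its class? In the reactant, C2 carries a trimethylsilylmethyl group, N8 carries a methyl group, and O6 carries an acetyl group through its carbonyl carbon C1, which also bears a methyl group and a doubly bonded oxygen: `C[Si](C)(C)C/[C:2](=[N:8]\C)[O:6][C:1](C)=O>>C[Si](C)(C)C[C:2]([N:8](C)[C:1](C)=O)=[O:6]`. The step drawn here, read from left to right, is a Mumm rearrangement.

The reactant `C/[N:8]=[C:2](\C[Si](C)(C)C)[O:6][C:1](C)=O` is an open chain, and the product is one too; the two structures are isomers. C2 is the central carbon of the reactant, doubly bonded to N8 and singly bonded to O6, and O6 links C2 to C1. N8 has two neighbours, C2 and its methyl group. The silicon stands one methylene away from C2, bound to that methylene and to three methyl groups, and all of its bonds are the same on both sides of the arrow. At C1 the partner changes: N8-C1 forms and O6-C1 breaks, while C1 keeps its methyl group and its carbonyl oxygen. Between the same two atoms on C2, C2-O6 rises to a double bond and C2-N8 drops to a single bond. The product `C[C:1](=O)[N:8](C)[C:2](=[O:6])C[Si](C)(C)C` is an imide: N8 now bears three carbons, namely its methyl group, C2 and C1, and O6 is a carbonyl oxygen bound to C2 alone.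

Geometries from B3LYP-D3(BJ)/def2-SVP; on them electronic energies in the gas phase, barriers from the reactant at its lowest located minimum. This step's barrier is 21.2 kcal/mol at M06-2X/def2-TZVP and 18.7 kcal/mol at ωB97M-V/def2-TZVP: it moves by -2.5 kcal/mol. The class's own record, 52 steps computed alike: a median move of -2.5 kcal/mol, eight of ten from -2.9 kcal/mol to -2.1 kcal/mol: this step lies inside that span. For a next step of this class computed alike: add the class's median to the barrier at M06-2X/def2-TZVP and allow for 0.4 kcal/mol: in eight of ten or more of these steps the sum lay that near the barrier at ωB97M-V/def2-TZVP. On this step itself 21.2 kcal/mol with the median added gives 18.7 kcal/mol, 0.0 kcal/mol from the 18.7 kcal/mol at ωB97M-V/def2-TZVP: within that allowance; without the median added the miss is 2.5 kcal/mol; this step is itself among the 52 steps counted.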